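Start with the groups at the reacting atoms, and read them off the step as drawn: `C/[C:4](=[N:9]\C(F)(F)F)[O:1][c:5]1ccccc1>>C[C:4]([N:9](C(F)(F)F)[c:5]1ccccc1)=[O:1]`. What sits at the labelled atoms on the left? C4 carries a methyl group, a double bond to N9 and a single bond to O1. N9 carries a trifluoromethyl group, and O1 links C4 to C5, a carbon of the phenyl ring. As drawn, from left to right, this step is a Chapman rearrangement. What is the molecule on the left, then? You are looking at an imidate, with the phenyl ring on its oxygen and the trifluoromethyl group on its nitrogen. And the molecule on the right? That one is an amide: C4 is a carbonyl carbon with O1 as its oxygen, and N9 has three carbon partners, namely C4, the carbon of the trifluoromethyl group and C5. Each side is one molecule, and the two are isomers. Which bond is new? C5-N9 forms. Which bond is gone? C5-O1 breaks, and C5 passes from O1 to N9. What happens between C4 and its two neighbours? O1-C4 rises to a double bond, and C4-N9 drops to a single bond. All energies are electronic energies in the gas phase; each reaction energy is taken between the reactant and the product, each at its lowest located minimum; one set of geometries, optimised at B3LYP-D3(BJ)/def2-SVP, serves both levels. For this step the calculation gives a reaction energy of -10.3 kcal/mol at B3LYP/def2-SVP and of -12.1 kcal/mol at B3LYP-D3(BJ)/def2-SVP, a shift of -1.8 kcal/mol. Within the class, over 151 counted steps, the shift has its median at -2.4 kcal/mol; -3.4 kcal/mol to -1.7 kcal/mol holds eight of ten; this step, one of those counted, lies inside that span. With a further step of this class in hand, the class's rule gives that step's reaction energy at B3LYP-D3(BJ)/def2-SVP as the one at B3LYP/def2-SVP less 2.4 kcal/mol, with a margin of 1.0 kcal/mol, that span's farthest reach from its median; that margin is on the change of level alone. For this step the rule yields -10.3 kcal/mol less 2.4 kcal/mol, that is -12.7 kcal/mol, where B3LYP-D3(BJ)/def2-SVP gives -12.1 kcal/mol, a gap of 0.6 kcal/mol, inside the margin.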